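Which of the two forming bonds is the shorter at the saddle point, the one at the carbon bearing the aromatic ring or the one at the carbon bearing the amide carbonyl?

The reaction as drawn is `N1(CCC(C(=O)O)CC1)C(/[CH:9]=[CH:1]/c1cc(c(cc1C)Sc1c(OC)cccc1)Cl)=O.C1[CH:6]=[CH:8][CH:7]=[CH:5]1>>[C@@H:6]12C[C@@H:5]([C@@H:9]([C@H:1]1c1c(cc(c(Cl)c1)Sc1ccccc1OC)C)C(N1CCC(CC1)C(=O)O)=O)[CH:7]=[CH:8]2`

This is a Diels-Alder reaction.

Which bonds have to change? Two bonds form: C1-C6 and C9-C5. The alkene bond C1-C9 turns into a single bond. In the ring of the cyclopentadiene, C6-C8 and C7-C5 drop to single bonds, and C8-C7 rises to a double bond.

What sits on the reacting atoms? C1 carries an aromatic ring, and C9 carries the carbonyl carbon of an amide. The amide nitrogen lies in a piperidine ring, with a carboxylic acid group on the ring carbon across from that nitrogen. On the aromatic ring, a methyl group stands ortho to the attachment of C1 and a chlorine meta to it. In the para position, a sulfur links a second aromatic ring, which bears a methoxy group. C5 and C6 each carry one hydrogen, and both are joined to the methylene carbon of the cyclopentadiene.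

The two ends of the alkene carry different groups. Do the two forming bonds differ at the saddle point? In the calculation, C9-C5 at the saddle point, 2.25 Å, is longer than C1-C6, 2.15 Å. Beside these stand C1-C6 measuring 1.57 Å at the end of the path and C9-C5 measuring 1.57 Å at the product end.

How far has each bond changed at the transition state? Throughout, Wiberg bond orders and charges stem from GFN2-xTB. The two new bonds show a C1-C6 bond order of 0.34 in the transition state and a C9-C5 bond order of 0.31. The alkene bond of the substrate has a C1-C9 bond order of 1.43. Within the ring of the cyclopentadiene, the computed structure has a C6-C8 bond order of 1.45, a C8-C7 bond order of 1.41 and a C7-C5 bond order of 1.47.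

Which partner gives electrons? In the computed structure, the cyclopentadiene has given up electron density at the saddle point, and the substrate has taken up electron density at the transition state.

How high does the barrier lie?

The source of the energies and geometries is OrbMol v2, which is a neural network potential. The potential imitates ωB97M-V with def2-TZVPD. A small network taught on similar steps at the potential's target DFT level corrected both geometries and energies. For the energies, the measure is gas-phase electronic energy, from the complex of both partners. The calculation returns a 20.2 kcal/mol barrier. The start is one located arrangement of the partners, in one conformer, which need not be the lowest.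

And what separates the two sides of the step? The answer is an energy of reaction of -18.5 kcal/mol, from the first minimum to the last. The carbonyl group on the alkene lies under the diene (endo), and the other approach is not told here.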